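Put yourself in the forecaster's seat. You get the structures, you are told which bonds change and what is being asked, and you see no number from the calculation: no energy, no length. Here is the reaction as drawn: `C1(CCN(C(c2ccc(c(c2)Cl)Cl)=O)CC1)CNCc1c[c:8](ccn1)[Cl:6].c1(cc[c:4](cc1)[O-:3])F>>c1c[c:4](ccc1F)[O:3][c:8]1cc(CNCC2CCN(C(=O)c3ccc(Cl)c(c3)Cl)CC2)ncc1.[Cl-:6]`. In kind, the step is an attack of an anionic nucleophile at a halogen-bearing aromatic carbon. Which bonds are at stake? C8-O3 forms and C8-Cl6 breaks, and chloride is the second product.

What would you make of that? The forecaster reasoned that C8 sits para to the ring nitrogen, where attack would push negative charge onto that nitrogen. The forecaster judged chloride a better leaving group than the phenoxide. An addition intermediate should then be very shallow or absent. It pictured a single transition state with C8 close to tetrahedral and the ring carrying the charge. It expected C8-O3 to be long against a normal aryl ether. It expected C8-Cl6 to be stretched beyond its usual length.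

And the barrier? The forecaster thought the phenoxide a delocalized, fairly weak nucleophile. It reasoned that contacts to the amine hydrogen would hold the anion in the reactants, and that this binding would be partly lost when the oxygen bonds to C8. The forecaster argued that the charge would spread well into the pyridine ring at the transition state. The forecaster judged that these effects would balance at one figure for the barrier.

Now turn to the calculation. Gas-phase electronic energy is meant, measured from the complex of both partners, save where noted. Both geometries and energies were taken from OrbMol v2, which is a neural network potential.

How high is the climb? The computation finds a 19.0 kcal/mol barrier. The blind guess of 18.0 kcal/mol for the barrier came out 1.0 kcal/mol too low. For the reaction as drawn, you then have a -23.4 kcal/mol reaction energy, from one end of the path to the other, where the products lie together as one complex. One starting conformer stands behind the barrier.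

Next come the bonds. Wiberg bond orders and charges are from GFN2-xTB. Two of them meet at C8, and there you find a bond order of 0.47 for C8-O3 in the transition structure and a bond order of 0.87 for C8-Cl6. What about the link between the oxygen and its own ring? The saddle point has a bond order of 1.23 for C4-O3.

What do the distances say? Take the forming bond: the optimised structure has a C8-O3 length of 1.80 Å at the saddle, and the guess of 1.88 Å for C8-O3 ended up 0.08 Å too long. For comparison, you can set beside it a C8-O3 distance of 1.37 Å at the path's end.

That leaves the bond to chlorine, and here you read a C8-Cl6 distance of 1.73 Å at the path's start and a C8-Cl6 distance of 1.80 Å in the transition state. The forecast of 2.02 Å for C8-Cl6 ended up 0.22 Å too long. The potential was built to copy ωB97M-V/def2-TZVPD. One shift fitted to DFT on similar steps lowered the energy of the saddle point by three tenths of a kcal/mol.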